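The one change: a methoxy group on the ring of one member, a trifluoromethyl group on the ring of the other. The methoxy member is drawn as `COc1cccc([S@@H+:8][Si-:4](C)C)c1>>COc1cccc([S:8][SiH:4](C)C)c1`, and the trifluoromethyl member as `C[Si-:4](C)[S@H+:8]c1cccc(C(F)(F)F)c1>>C[SiH:4](C)[S:8]c1cccc(C(F)(F)F)c1`. In each, the group stands meta to the ring carbon that carries S8. It sits on no atom that gains or loses a bond, and on none next to such an atom.

Now the step itself, read off the drawings. H8 starts on S8 and ends on Si4: S8-H8 breaks and Si4-H8 forms, with Si4 and S8 joined at both ends. In each reactant S8 carries a formal plus charge and Si4 a formal minus charge; in each product both atoms are neutral.

Open questions for later me: What does swapping the ring group do to the barrier? How far has each of the two bonds come at each transition state? What charges sit on the reacting atoms there? Where does each step end?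

Barrier comes first. For the energies, unless something else is named, an energy here is an electronic energy at ωB97M-V/def2-TZVP on geometries from B3LYP-D3(BJ)/def2-SVP in the gas phase and a barrier is counted from the minimum at the reactant end of the path. From the methoxy member to the trifluoromethyl member the barrier in electronic energy above the minimum at the reactant end of the path at ωB97M-V/def2-TZVP//B3LYP-D3(BJ)/def2-SVP in the gas phase goes down by 1.2 kcal/mol, from 11.1 kcal/mol to 9.9 kcal/mol.

Next, the transition state of each member. For the bond changes and charges, the charges are IAO charges and the bond orders are of Wiberg's kind, in the IAO basis, at B3LYP-D3(BJ)/def2-SVP. The ring with the varied group is bonded to S8. The bond to start with is S8-H8. How far has it gone in each member? The share of its change in bond order that S8-H8 has made at the transition state of the methoxy member, 54%, is larger than that at the transition state of the trifluoromethyl member, 48%.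

Then the bond at the other end of the moving hydrogen, Si4-H8. How far has it come? The share of its change in bond order that Si4-H8 has made at the transition state of the methoxy member, 55%, is larger than that at the transition state of the trifluoromethyl member, 49%.

Do the two bonds keep pace inside each member? Taking the members one at a time, Si4-H8 and S8-H8 are about equally far along at the transition state of the methoxy member, and Si4-H8 and S8-H8 are about equally far along at the transition state of the trifluoromethyl member. And where along the path does the saddle point stand? Here, the transition state is central in both members.

On to the three reacting atoms, compared across the pair: the two members are about the same in the charge on Si4, the charge on S8 and the charge on H8, all at the transition state.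

Now the far end of the path, where each step reaches its product. The reaction energy in electronic energy between the minima at the two ends of the path at ωB97M-V/def2-TZVP//B3LYP-D3(BJ)/def2-SVP in the gas phase for the methoxy member, -58.0 kcal/mol, is higher than that for the trifluoromethyl member, -59.1 kcal/mol.

One more pair of barriers to keep beside the first pair, from the calculation that supplied the geometries. The methoxy member has a barrier for the methoxy member of 6.0 kcal/mol in electronic energy above the minimum at the reactant end of the path at B3LYP-D3(BJ)/def2-SVP in the gas phase, and the trifluoromethyl member has a barrier for the trifluoromethyl member of 4.9 kcal/mol in electronic energy above the minimum at the reactant end of the path at B3LYP-D3(BJ)/def2-SVP in the gas phase.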